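Look at what sits on the reacting atoms, and take the trifluoromethyl member as your drawing: `FC(F)(F)[C:9]#[N+:7][S-:4].C[C:1]1=[CH:2]CCCC1=O>>C[C@@:1]12C(=O)CCC[C@@H:2]1[C:9](C(F)(F)F)=[N:7][S:4]2`. On one side you have `C[C:1]1=[CH:2]CCCC1=O`, a six-membered enone, and this partner is the same in all four members. Its double bond runs between C1 and C2. C1 bears a methyl group and stands next to the carbonyl carbon. C2 bears a hydrogen and stands next to a ring methylene. The other partner is a chain of three atoms, C9, N7 and S4, drawn with a triple bond between C9 and N7, a formal plus on N7 and a formal minus on S4. S4 carries no group at all. C9 carries the group that varies.

What has to happen in every member? Two bonds form, C9-C2 and S4-C1. C2-C1 drops to a single bond, and C9-N7 drops to a double bond. A new ring closes through C1, C2, C9, N7 and S4, and it shares C1 and C2 with the old ring. You can see this in the product `C[C@:1]12[S:4][N:7]=[C:9](C(F)(F)F)[C@H:2]1CCCC2=O`. C1 there holds the methyl group, the carbonyl carbon, C2 and S4, and C2 holds its hydrogen, C1, C9 and the ring methylene.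

So what differs from member to member? Look at the chain partners: `FC(F)(F)[C:9]#[N+:7][S-:4]` has the trifluoromethyl group on C9, `[CH:9]#[N+:7][S-:4]` has a hydrogen, `FC(F)[C:9]#[N+:7][S-:4]` has the difluoromethyl group and `C[C:9]#[N+:7][S-:4]` has the methyl group. Notice where that position lies. It is directly on a reacting atom, at the end of the chain opposite S4, and the group stays on C9 in the product, where C9 is bonded to C2. You can sort the members by what is drawn there. Three of the four put a carbon on C9, and the hydrogen member puts none. Among those three, the difluoromethyl group has two fluorines, the trifluoromethyl group has three and the methyl group has none.

What would you forecast from these drawings alone? The forecaster reasoned that the enone was the electron-poor partner and that the chain would push density into its empty orbital. It reasoned that a chain richer in electrons would do this more easily. The forecaster thought that fluorines would pull density out of the chain and that each added fluorine would pull harder. It argued that a bare hydrogen on C9 would cost least at the forming C9-C2 bond and in the bending of the chain. It assumed that any carbon group would stand in the way of that bond and stiffen the bend. The forecaster judged that methyl would donate only a little and that its size would roughly cancel the gain. The forecaster expected that the barrier would be lowest for the hydrogen member and next lowest for the methyl member. It expected a further rise with each added fluorine, through the difluoromethyl member to the trifluoromethyl member.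

How high is each barrier in the calculation? What follows is electronic energy at ωB97M-V/def2-TZVP on geometries from B3LYP-D3(BJ)/def2-SVP in the gas phase wherever nothing else is named, with each barrier counted from the separated molecules. The blind forecast that the barriers would rise in the order the hydrogen member, the methyl member, the difluoromethyl member and the trifluoromethyl member does not hold: in rising order of the barrier in electronic energy above the separated molecules at ωB97M-V/def2-TZVP//B3LYP-D3(BJ)/def2-SVP in the gas phase: the trifluoromethyl member, 4.2 kcal/mol, and the difluoromethyl member, 4.4 kcal/mol, about the same; the hydrogen member, 8.4 kcal/mol, and the methyl member, 9.1 kcal/mol, about the same. The series covers a range of 4.9 kcal/mol between the lowest and the highest value of the barrier in electronic energy above the separated molecules at ωB97M-V/def2-TZVP//B3LYP-D3(BJ)/def2-SVP in the gas phase in the series.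

Now take the reaction energies of the four members. In the calculation, in rising order of the reaction energy in electronic energy between the separate, relaxed molecules of the two sides at ωB97M-V/def2-TZVP//B3LYP-D3(BJ)/def2-SVP in the gas phase: the trifluoromethyl member, -57.3 kcal/mol, and the difluoromethyl member, -56.6 kcal/mol, about the same; the hydrogen member, -48.0 kcal/mol; the methyl member, -45.6 kcal/mol. Does the reaction energy go along with the barrier here? Among the four members, in every pair that differs in both, the lower barrier in electronic energy above the separated molecules at ωB97M-V/def2-TZVP//B3LYP-D3(BJ)/def2-SVP in the gas phase goes with the lower reaction energy between the separate, relaxed molecules of the two sides.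

Now move to the saddle point itself and look at the gap between S4 and C1. In the optimised structures, in rising order of the length of S4-C1 at the transition state: the methyl member, 2.84 Å; the hydrogen member, 2.95 Å; the trifluoromethyl member, 3.00 Å, and the difluoromethyl member, 3.02 Å, about the same. Does the S4-C1 distance at the transition state go along with the barrier? Among the four members, in every pair that differs in both, the lower barrier in electronic energy above the separated molecules at ωB97M-V/def2-TZVP//B3LYP-D3(BJ)/def2-SVP in the gas phase goes with the longer S4-C1 distance at the transition state.

Charges and bond orders come next. Bond orders are Wiberg bond orders in the IAO basis and charges are IAO charges, at B3LYP-D3(BJ)/def2-SVP. Where do the four saddle points stand on the path? Here the calculation is plain: the transition state is early in all four members. And how far have the two forming bonds come in each member? C9-C2 stands at 27% of its change in bond order at the transition state of the trifluoromethyl member, and S4-C1 stands at 16% of its change in bond order. Next, C9-C2 stands at 29% of its change in bond order at the transition state of the hydrogen member, and S4-C1 stands at 17% of its change in bond order. In the same way, C9-C2 stands at 28% of its change in bond order at the transition state of the difluoromethyl member, and S4-C1 stands at 16% of its change in bond order. Then C9-C2 stands at 31% of its change in bond order at the transition state of the methyl member, and S4-C1 stands at 20% of its change in bond order.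

What about C9, the atom that carries the group? For the computed charges, in rising order of the charge on C9 at the transition state: the hydrogen member, -0.05 e; the trifluoromethyl member, 0.02 e; the difluoromethyl member, 0.05 e; the methyl member, 0.12 e. Does the charge on C9 at the transition state go along with the barrier? Among the four members, in two of the four pairs that differ in both, the lower barrier in electronic energy above the separated molecules at ωB97M-V/def2-TZVP//B3LYP-D3(BJ)/def2-SVP in the gas phase goes with the more negative charge on C9 at the transition state, in the other two with the more positive: the two do not go one way together.

Now look at the sulfur end of the chain. The calculation assigns a charge of 0.09 e on S4 at the transition state of the trifluoromethyl member and a charge of 0.04 e on S4 at the transition state of the hydrogen member. For the remaining two groups, the sulfur carries a charge of 0.06 e on S4 at the transition state of the difluoromethyl member and a charge of 0.02 e on S4 at the transition state of the methyl member.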